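I start with the ring of atoms in which the bonds change, and to find it I write the step down: `CC[CH:9]=[N+:7]=[N-:8].CCS[CH:5]=[CH2:6]>>CCS[C@H:5]1[N:8]=[N:7][C@@H:9](CC)[CH2:6]1`. At the saddle point the reacting atoms form a ring of five: C9, N7, N8, C5 and C6. The step drawn here, read from left to right, is a 1,3-dipolar cycloaddition of a diazo compound to an alkene.

Now I read the partners. In the diazo compound, C9 carries the ethyl group and N8 is the terminal nitrogen. In the alkene, C5 carries the sulfur and C6 is the methylene end. Two bonds form: C9-C6 and N8-C5. C9-N7 drops to a single bond. C6-C5 drops to a single bond. That settles the connectivity, and I move on.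

The saddle point and the minima on both sides were optimised at B3LYP-D3(BJ)/def2-SVP. Every other level here is a single point on those structures. How high is the barrier at the geometry's own level? What does each of the other levels do to it? For all of this, unless the sentence names something else, read every energy as electronic energy at B3LYP-D3(BJ)/def2-SVP in the gas phase and every barrier as measured from the separated molecules.

I take the shifts one level at a time. The level whose name begins like the geometry's own comes first.

Set against B3LYP-D3(BJ)/def2-SVP, B3LYP/6-31G(d)//B3LYP-D3(BJ)/def2-SVP raises the barrier, counted from the separated molecules, by 8.1 kcal/mol; both barriers are in electronic energy in the gas phase. I note that and go on. The next two levels share one basis set, so I take them as a pair.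

Set against B3LYP-D3(BJ)/def2-SVP, ωB97X-D/def2-TZVP//B3LYP-D3(BJ)/def2-SVP raises the barrier, counted from the separated molecules, by 6.4 kcal/mol; both barriers are in electronic energy in the gas phase. Set against B3LYP-D3(BJ)/def2-SVP, ωB97M-V/def2-TZVP//B3LYP-D3(BJ)/def2-SVP raises the barrier, counted from the separated molecules, by 4.5 kcal/mol; both barriers are in electronic energy in the gas phase.

Now I want the barriers themselves, in the same order. My starting point is a barrier that comes to 7.6 kcal/mol in electronic energy above the separated molecules at B3LYP-D3(BJ)/def2-SVP in the gas phase. Next I write down a barrier that comes to 15.7 kcal/mol in electronic energy above the separated molecules at B3LYP/6-31G(d)//B3LYP-D3(BJ)/def2-SVP in the gas phase. Then comes a barrier that comes to 14.0 kcal/mol in electronic energy above the separated molecules at ωB97X-D/def2-TZVP//B3LYP-D3(BJ)/def2-SVP in the gas phase. The list closes with a barrier that comes to 12.1 kcal/mol in electronic energy above the separated molecules at ωB97M-V/def2-TZVP//B3LYP-D3(BJ)/def2-SVP in the gas phase.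

One question is left: where does the step end, level by level? I keep the same order. The geometry's own level brings a reaction energy that comes to -36.6 kcal/mol in electronic energy between the separate, relaxed molecules of the two sides at B3LYP-D3(BJ)/def2-SVP in the gas phase. Beside it I place a reaction energy that comes to -32.8 kcal/mol in electronic energy between the separate, relaxed molecules of the two sides at B3LYP/6-31G(d)//B3LYP-D3(BJ)/def2-SVP in the gas phase. The pair with the shared basis set remains. I write down a reaction energy that comes to -38.2 kcal/mol in electronic energy between the separate, relaxed molecules of the two sides at ωB97X-D/def2-TZVP//B3LYP-D3(BJ)/def2-SVP in the gas phase. My last entry is a reaction energy that comes to -41.3 kcal/mol in electronic energy between the separate, relaxed molecules of the two sides at ωB97M-V/def2-TZVP//B3LYP-D3(BJ)/def2-SVP in the gas phase.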